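`Br[C:3]([CH:1]=[CH2:5])=[CH2:2].C1CC1[CH:8]=[O:4]>>Br[C:3]1=[CH:1][CH2:5][O:4][C@@H:8](C2CC2)[CH2:2]1`

`Br[C:3]([CH:1]=[CH2:5])=[CH2:2].FC(F)(F)[CH:8]=[O:4]>>FC(F)(F)[C@@H:8]1[CH2:2][C:3](Br)=[CH:1][CH2:5][O:4]1`

The two reactions drawn here belong to one class: read from left to right, each is a hetero-Diels-Alder reaction of a diene with a heterodienophile.

Same in both: the diene, a four-carbon chain with double bonds between C2 and C3 and between C1 and C5. C1 and C3 are its inner carbons, C2 and C5 its methylene ends, and bromine sits on C3. Also the same: the other molecule is an aldehyde, with C8 as the carbonyl carbon, O4 as its oxygen and one hydrogen on C8. Two bonds form in each reaction: C2-C8 forms and C5-O4 forms. No bond breaks outright. C2-C3 drops to a single bond, C1-C5 drops to a single bond, C8-O4 drops to a single bond, and C3-C1 rises to a double bond.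

The one changed group sits on C8, directly on an atom that gains a bond. In the cyclopropyl member it is a three-carbon ring joined through one ring carbon; in the trifluoromethyl member it is a carbon bearing three fluorines. Each product is a six-membered ring running C3, C1, C5, O4, C8, C2, with bromine on C3 and the changed group on C8.

For either member a barrier is the height above the separated molecules; two barriers that lie 1.0 kcal/mol or less apart count as too close to call; both media use one set of geometries, optimised in the gas phase; the numbers compared are electronic energies at B3LYP-D3(BJ)/def2-SVP.

In the gas phase the barrier is 22.3 kcal/mol for the cyclopropyl member and 11.0 kcal/mol for the trifluoromethyl member; between the two lies a gap of 11.3 kcal/mol, the trifluoromethyl member being the lower.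

In a conductor-like polarizable continuum model of toluene one finds a barrier of 22.9 kcal/mol for the cyclopropyl member and of 10.8 kcal/mol for the trifluoromethyl member: the trifluoromethyl member has the lower barrier, by 12.1 kcal/mol.

Between the gas phase and the conductor-like model of toluene the two barriers move by +0.6 kcal/mol (the cyclopropyl member) and -0.2 kcal/mol (the trifluoromethyl member); the gap between the two, counted as the trifluoromethyl member's barrier less the cyclopropyl member's, changes from -11.3 kcal/mol to -12.1 kcal/mol, by 0.8 kcal/mol.

With 507 pairs of 515 reactions of this class counted, the median size of a barrier's move is 0.5 kcal/mol, that of a gap's move 0.3 kcal/mol; 0.7 kcal/mol or less is the move of eight gaps in ten; 355 of the pairs have a gap that is called in the gas phase: in the conductor-like model of toluene the order is kept in 337 of these, turned round in none and too close to call in 18; the count takes in this pair too.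

Turning to a further pair of the class, carry the gap over from the gas phase to the conductor-like model of toluene unchanged and allow 0.7 kcal/mol, which covers eight cases of ten; the barriers themselves move somewhat further: 0.5 kcal/mol in the median against 0.3 kcal/mol, less than twice as far; these numbers are on the change of medium alone, not on how true the continuum model is.

For this pair the gap's move is 0.8 kcal/mol: beyond the 0.7 kcal/mol that covers eight cases of ten; the trifluoromethyl member has the lower barrier in the gas phase and in the conductor-like model of toluene alike: the order holds.

How often such an estimate holds was counted on some computed cases of the class; for further cases it may hold less often.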